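Let us put the step on the board and look at it for a while: `COC(=O)[N-:2][N+:9](C)=[CH2:1].C/[CH:3]=[CH:6]\[N+](=O)[O-]>>COC(=O)[N:2]1[N:9](C)[CH2:1][C@H:6]([N+](=O)[O-])[C@@H:3]1C`. Seeing these structures, the forecaster reasoned that the nitro group would pull electron density out of the alkene. The forecaster expected C3 to be the electrophilic site since negative charge building at C6 should spread into the nitro group.

Before we go on with that thought, let us write down what is drawn. The step drawn here, read from left to right, is a 1,3-dipolar cycloaddition of an azomethine imine to an alkene. Partner A is `[CH2:1]=[N+:9](C)[N-:2]C(=O)OC`, which bears C1, N2 and N9, and partner B is `C/[CH:3]=[CH:6]\[N+](=O)[O-]`, which bears C3 and C6. In the drawing, C1 is the methylene end of partner A and stands doubly bonded to N9, which carries a methyl group. N2 is bonded to N9 and carries the methoxycarbonyl group. On partner B, C3 carries the methyl group and C6 carries the nitro group, and these two carbons are joined by a double bond. C1-C6 forms and N2-C3 forms. C1-N9 drops to a single bond and C6-C3 drops to a single bond. The product carries a five-membered ring. The path we follow here is the endo one.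

Back to the forecast. The forecaster expected partner A to donate mainly through N2. It reasoned that the ester on N2 would dampen that donation. The forecaster concluded that N2-C3 would be well advanced at the transition state and that C1-C6 would lag behind it. The forecaster reasoned that withdrawing groups on both partners would make the orbital match less than ideal, so the barrier should not be very low. Both forming bonds should stay long next to their final single-bond lengths. The forecaster pictured an exothermic ring formation, and it concluded that the transition state would be early.

Now we turn to the calculation and start at the saddle point, which has a single imaginary frequency of 299i cm-1. Of the stretching of the two forming bonds in the imaginary mode, C1-C6 makes up 64%. Let us take the carbon-carbon contact: the optimised structure has C1-C6 at 2.36 Å at the transition state. The forecast of 2.35 Å for C1-C6 is 0.01 Å shorter than the calculated value and counts as a hit. The contact between nitrogen and carbon comes next, and here the calculation has N2-C3 at 2.10 Å. The forecast of 2.05 Å for N2-C3 is 0.05 Å shorter than the calculated value and counts as a hit. We can set beside these two contacts C1-C6 at 1.54 Å at the product end of the path and N2-C3 at 1.48 Å.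

How far have the bonds come? To talk about that we fix our terms: the charges are IAO charges and the bond orders are of Wiberg's kind, in the IAO basis, at B3LYP-D3(BJ)/def2-SVP. The bond order of C1-C6 at the transition state, 0.26, is smaller than that of N2-C3, 0.37. The two bonds drawn double on the left appear here as well, with a bond order of 1.49 for C1-N9 at the transition state and a bond order of 1.43 for C6-C3. C1-C6 has covered 26% of the way to its product bond order, and N2-C3 has covered 39% of the way to its product bond order. On average the two forming bonds stand at 33% of their change in bond order, with a synchronicity of 0.81 at the transition state. The blind forecast that the transition state would be early holds: the saddle point is early.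

What passes between the partners on the way there? Let us begin with the orbitals of the separate molecules. On the board go the HOMO of partner A at -6.0 eV at B3LYP-D3(BJ)/def2-SVP and the LUMO of partner A at -1.6 eV at B3LYP-D3(BJ)/def2-SVP. Beside them go the HOMO of partner B at -8.0 eV at B3LYP-D3(BJ)/def2-SVP and the LUMO of partner B at -2.5 eV at B3LYP-D3(BJ)/def2-SVP. The gap from the HOMO of partner A to the LUMO of partner B at B3LYP-D3(BJ)/def2-SVP, 3.6 eV, is smaller than the gap from the HOMO of partner B to the LUMO of partner A at B3LYP-D3(BJ)/def2-SVP, 6.4 eV. In the charges, partner A has given up 0.15 e of charge at the transition state, and partner B has taken up 0.15 e of charge at the transition state.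

Now the energies: unless the sentence names something else, read every energy as enthalpy at ωB97M-V/def2-TZVP on geometries from B3LYP-D3(BJ)/def2-SVP in the gas phase and every barrier as measured from the separated molecules. Reaching the shapes of the saddle point costs each partner energy, and the electronic distortion energy of partner A at B3LYP-D3(BJ)/def2-SVP in the gas phase, 6.8 kcal/mol, is smaller than that of partner B, 10.0 kcal/mol. Set against that cost is an electronic interaction energy of -23.3 kcal/mol between the two distorted partners at the transition state at B3LYP-D3(BJ)/def2-SVP in the gas phase. Across the whole step we have a -50.4 kcal/mol reaction energy in enthalpy between the separate, relaxed molecules of the two sides at ωB97M-V/def2-TZVP//B3LYP-D3(BJ)/def2-SVP in the gas phase. For the climb itself we write down an 8.8 kcal/mol barrier in enthalpy above the complex of the two partners at ωB97M-V/def2-TZVP//B3LYP-D3(BJ)/def2-SVP in the gas phase. Beside it we write a 0.9 kcal/mol barrier in enthalpy above the separated molecules at ωB97M-V/def2-TZVP//B3LYP-D3(BJ)/def2-SVP in the gas phase. The blind forecast of 14.0 kcal/mol for the barrier in enthalpy above the separated molecules at ωB97M-V/def2-TZVP//B3LYP-D3(BJ)/def2-SVP in the gas phase lies 13.1 kcal/mol over the calculated value.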